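Let us put `C1COC(/[CH:7]=[CH:5]/[O:3][CH2:1][CH:2]=[CH2:6])O1` on the board and read what hangs on the reacting atoms. O3 is an ether oxygen between two carbons: on one side the methylene C1 of an allyl group, on the other the vinylic carbon C5. C1 is joined to C2, and C2 carries a double bond to the terminal methylene C6. C5 is doubly bonded to C7, and C7 bears the dioxolane, a saturated ring of five atoms with two oxygens, attached through the carbon that lies between those two oxygens. That ring appears unchanged on both sides of the arrow.

Now we draw the product, `C1COC([C@@H:7]([CH2:6][CH:2]=[CH2:1])[CH:5]=[O:3])O1`, beside it. C7-C6 forms and O3-C1 breaks. C5-O3 rises to a double bond, so C5 ends as an aldehyde carbon. C1-C2 rises to a double bond. C7-C5 drops to a single bond, and C2-C6 drops to a single bond. The allyl group has turned end for end: it was held through C1 and now it is held through C6, and C7 has become a stereocentre with four different neighbours.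

At the saddle point the reacting atoms form a ring of six atoms, and the optimised structure has it as a chair. We have one set of structures, the saddle point and the minima on both sides of it. Every other level is a single point on those structures.

Before any energy goes on the board we fix our convention: the level is B3LYP-D3(BJ)/def2-SVP in the gas phase and the energies are given in electronic energy, unless something else is named; a barrier is counted from the reactant at its lowest located minimum.

What we want to learn is how the number for this one saddle point depends on the level named beside it. What does another basis set do to the barrier, what does another functional with the basis set kept, and what does a change of both do?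

We begin with the change of basis set: going from B3LYP-D3(BJ)/def2-SVP to B3LYP-D3(BJ)/6-31G(d)//B3LYP-D3(BJ)/def2-SVP, in electronic energy in the gas phase, lowers the barrier, counted from the reactant at its lowest located minimum, by 1.7 kcal/mol. Next we keep the basis set and exchange the functional: going from B3LYP-D3(BJ)/def2-SVP to PBE0-D3(BJ)/def2-SVP//B3LYP-D3(BJ)/def2-SVP, in electronic energy in the gas phase, raises the barrier, counted from the reactant at its lowest located minimum, by 2.7 kcal/mol. Then we change both: going from B3LYP-D3(BJ)/def2-SVP to ωB97X-D/6-311+G(d,p)//B3LYP-D3(BJ)/def2-SVP, in electronic energy in the gas phase, raises the barrier, counted from the reactant at its lowest located minimum, by 4.7 kcal/mol.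

Now we write the barriers themselves in a column, in the same order of levels. At the top, for the structures' own level, stands a 27.5 kcal/mol barrier in electronic energy above the reactant at its lowest located minimum at B3LYP-D3(BJ)/def2-SVP in the gas phase. Under it we write a 25.8 kcal/mol barrier in electronic energy above the reactant at its lowest located minimum at B3LYP-D3(BJ)/6-31G(d)//B3LYP-D3(BJ)/def2-SVP in the gas phase. The third line of the column is a 30.3 kcal/mol barrier in electronic energy above the reactant at its lowest located minimum at PBE0-D3(BJ)/def2-SVP//B3LYP-D3(BJ)/def2-SVP in the gas phase. At the bottom of the column stands a 32.2 kcal/mol barrier in electronic energy above the reactant at its lowest located minimum at ωB97X-D/6-311+G(d,p)//B3LYP-D3(BJ)/def2-SVP in the gas phase.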